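In `[H]/N=[C:9](\[O:8][CH:3]=O)[CH:1]=[O:4]` the imine carbon C9 carries three groups: the nitrogen with its hydrogen, the aldehyde carbon C1 with its oxygen O4, and the ester oxygen O8, which is bonded to the formyl carbon C3. The products are `O=[CH:3][O+:4]=[CH-:1]` and `N=[C:9]=[O:8]`.

Which bonds must change to get there? C9-C1 breaks and O8-C3 breaks, so C9 and O8 leave with the nitrogen as one fragment. C3-O4 forms, which hands the formyl group from one oxygen to the other. In the second fragment O4 is drawn with a positive formal charge and C1 with a negative one.

What shape does the saddle point take? The reacting atoms C1, O4, C3, O8 and C9 form a ring of five atoms there.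

How high is the climb, and how far does the number move when the functional and the basis set are changed on the same set of structures? A convention comes before any energy: the level is B3LYP-D3(BJ)/def2-SVP in the gas phase and the energies are given in electronic energy, unless something else is named; a barrier is counted from the minimum at the reactant end of the path.

For the geometry's own level the calculation gives a 68.3 kcal/mol barrier in electronic energy above the minimum at the reactant end of the path at B3LYP-D3(BJ)/def2-SVP in the gas phase. With the dispersion term left out it gives a 67.9 kcal/mol barrier in electronic energy above the minimum at the reactant end of the path at B3LYP/def2-SVP//B3LYP-D3(BJ)/def2-SVP in the gas phase. Next in line is a 67.2 kcal/mol barrier in electronic energy above the minimum at the reactant end of the path at M06-2X/def2-TZVP//B3LYP-D3(BJ)/def2-SVP in the gas phase. The remaining functional yields a 66.4 kcal/mol barrier in electronic energy above the minimum at the reactant end of the path at ωB97M-V/def2-TZVP//B3LYP-D3(BJ)/def2-SVP in the gas phase.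

Where do the products lie? At the geometry's own level the calculation gives a reaction energy of 58.9 kcal/mol in electronic energy between the minima at the two ends of the path at B3LYP-D3(BJ)/def2-SVP in the gas phase. The other three give, in turn, a reaction energy of 58.1 kcal/mol in electronic energy between the minima at the two ends of the path at B3LYP/def2-SVP//B3LYP-D3(BJ)/def2-SVP in the gas phase, a reaction energy of 56.1 kcal/mol in electronic energy between the minima at the two ends of the path at M06-2X/def2-TZVP//B3LYP-D3(BJ)/def2-SVP in the gas phase and a reaction energy of 55.7 kcal/mol in electronic energy between the minima at the two ends of the path at ωB97M-V/def2-TZVP//B3LYP-D3(BJ)/def2-SVP in the gas phase.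

Which way does each change of level move the barrier? According to the calculation, going from B3LYP-D3(BJ)/def2-SVP to B3LYP/def2-SVP//B3LYP-D3(BJ)/def2-SVP, in electronic energy in the gas phase, moves the barrier, counted from the minimum at the reactant end of the path, by 0.5 kcal/mol, which counts as about the same. In the same way, going from B3LYP-D3(BJ)/def2-SVP to M06-2X/def2-TZVP//B3LYP-D3(BJ)/def2-SVP, in electronic energy in the gas phase, lowers the barrier, counted from the minimum at the reactant end of the path, by 1.1 kcal/mol. Finally, going from B3LYP-D3(BJ)/def2-SVP to ωB97M-V/def2-TZVP//B3LYP-D3(BJ)/def2-SVP, in electronic energy in the gas phase, lowers the barrier, counted from the minimum at the reactant end of the path, by 1.9 kcal/mol.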